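What happens, atom by atom, when this bicyclic compound gives up dinitrogen?

Begin with the groups in the drawing, `CS[C@@]1(C)C[C@H:5]2[CH:9]=[N:6][C@:3]1(C)[N:7]=[N:4]2>>CS[C@@]1(C)C[CH:5]=[CH:9][N:6]=[C:3]1C.[N:4]#[N:7]`: C3 carries a methyl group, and the ring carbon beside it carries a methyl group and a methylthio group, whereas C5 carries one hydrogen and has a ring methylene group beside it.

As drawn, from left to right, this step is a retro-Diels-Alder loss of dinitrogen from the bicyclic adduct of an azine and an alkene.

In the adduct, C3 and C5 are the two bridgehead atoms, and three bridges of two atoms each link them. One bridge is N7 and N4, joined by a double bond. One is N6 and C9, also joined by a double bond. The third is the methylene group and the carbon bearing the methylthio group.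

On the way to the product side, C3-N7 breaks and N4-C5 breaks. The N7-N4 unit leaves as dinitrogen, the second product, and N7-N4 rises to a triple bond. In the remaining ring, C3-N6 rises to a double bond, C9-N6 drops to a single bond, and C5-C9 rises to a double bond.

The organic product is a monocycle: a six-membered ring of five carbons and one nitrogen. C3 and C5 are drawn as stereocentres in the adduct, and neither is one in this ring.

The comparison is of electronic energies in the gas phase; one set of geometries, optimised at B3LYP-D3(BJ)/def2-SVP, serves both levels; each reaction energy is taken between the separate, relaxed molecules of the two sides.

From B3LYP/def2-SVP to B3LYP-D3(BJ)/def2-SVP this step's reaction energy goes from -40.5 kcal/mol to -34.6 kcal/mol, a shift of +5.9 kcal/mol.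

For this class (538 counted steps), the same change of level shifts the reaction energy by +5.4 kcal/mol in the median, by +4.8 kcal/mol to +5.9 kcal/mol in eight of ten; this step is among those counted and lies at the upper end of that span.

For a further step of this class, add 5.4 kcal/mol to the value at B3LYP/def2-SVP, and the result estimates that step's reaction energy at B3LYP-D3(BJ)/def2-SVP; 0.6 kcal/mol is the margin, as far as that span reaches from the median; it is the shift's spread that the margin measures: how near either level comes to the true value is another matter.

For this step the rule yields -40.5 kcal/mol plus 5.4 kcal/mol, that is -35.1 kcal/mol, where B3LYP-D3(BJ)/def2-SVP gives -34.6 kcal/mol, a gap of 0.5 kcal/mol, inside the margin.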